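How high is the barrier in this step at cobalt? We turn to the drawing and read it from the metal outward.

`[CoH:3]<-1(<-[P:6](C)(C)C)(<-[CH2:4]=[CH:5]1COC(c1c(nc2n(CCC3CC3)ncc2c1N)C)=O)(<-[C-:1]#[O+])<-[C-]#[O+]>>[Co:3](<-[P:6](C)(C)C)(<-[C-]#[O+])(<-[C-:1]#[O+])[CH2:4][CH2:5]COC(c1c(N)c2cnn(c2nc1C)CCC1CC1)=O`

What happens here is a hydride shift from cobalt to the inner carbon of a bound alkene. In the starting complex Co3 carries trimethylphosphine and two carbon monoxide ligands. We label the phosphorus P6 and the carbon of one carbonyl C1. Co3 also holds H3 directly and grips the alkene C4-C5 side-on. C4 is the terminal methylene, and C5 leads into an allyl ester. The acid part of that ester is a pyrazolopyridine bearing an amino group, a methyl group and a cyclopropylethyl chain. Our eyes stay on Co3, H3, C4 and C5. In the end structure the allyl group has become a propyl chain on cobalt, attached through C4, and the phosphine and both carbonyls remain on Co3. C5-H3 forms while Co3-H3 and Co3-C5 turn into an agostic contact. Both geometries and energies were produced by a neural network potential named OrbMol v2; OrbMol v2 approximates ωB97M-V/def2-TZVPD, and a small network taught at that level on like steps corrected energies and geometries alike.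

What does the drawing leave open? We ask first how the alkene sits at the start. The alkene starts lined up with the bond from Co3 to H3. Where does the phosphine stand relative to H3? At the start P6 stands opposite H3 on Co3, and at the end it still stands opposite H3. Does H3 part from the metal at the end? Though it is not drawn, at the end H3 and C5 are still held by Co3, an agostic contact. Which spin state do we take? All three points were computed with paired spins, as a singlet. One arrangement of the ligands was computed. No other reactive group of the molecule was tried.

Now we trace the shape along the path, beginning with the travelling hydrogen. Co3-H3 runs from 1.47 Å through 1.50 Å at the saddle point to 1.65 Å. We move our attention to the carbon that receives it. C5-H3 runs from 1.60 Å at the saddle point to 1.21 Å in the product form, and the angle Co3-H3-C5 measures 86° in the transition structure. Co3-C5 passes from 2.17 Å in the reactant form to 2.12 Å at the saddle and to 2.16 Å in the product form. The alkene carbons come next on the board. C5-C4 is 1.37 Å in the reactant form, 1.41 Å in the transition state and 1.48 Å in the product form, and Co3-C4 moves from 2.05 Å in the transition state to 1.96 Å in the product form. The ligands that stay on the metal complete the picture. Co3-P6 moves from 2.19 Å through 2.16 Å in the transition structure to 2.13 Å, and Co3-C1 goes from 1.76 Å through 1.79 Å at the saddle to 1.81 Å.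

We finish with the energies. The measure is gas-phase electronic energy, from the starting form. The step passes over a 3.6 kcal/mol barrier. A single initial conformer lies behind the barrier. End minus start comes to -0.3 kcal/mol, and the two count as level. Zero-point energy is not part of the electronic energies, and a hydrogen moves in this step. Just this one step of the cycle was computed. Which carbon ends on cobalt was set by the drawing and not found by the calculation.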